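Student: What does this step do to the ring, and how large is the correction to its barrier?

Tutor: Start from what is drawn, `C[C:3]1=[CH:8][C:5](=[O:9])[N:1](C)C1>>C[C@@:3]1([CH:8]=[C:5]=[O:9])C[N:1]1C`. The reactant is a five-membered lactam: N1 carries a methyl group and is bonded to the carbonyl carbon C5, which bears O9; C3 carries a methyl group and a ring methylene group that links it to N1; C8, with its one hydrogen, stands between C3 and C5. The steps classed with this one are steps that start from one molecule, taken from two public data sets and computed anew; they share one pattern of bonds with it: a carbon-nitrogen bond forms, a carbon-nitrogen bond breaks, a carbon-carbon single bond becomes a double bond and a carbon-carbon double bond becomes a single bond. For the class it counts which bonds change and which of them share an atom, nothing else in the molecule; no member has more than 9 non-hydrogen atoms.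

In this step, the carbon-nitrogen bond that forms is N1-C3, and the one that breaks is N1-C5, the amide bond of the ring. C3-C8 drops to a single bond, and C5-C8 rises to a double bond. The product is an aziridine bearing a ketene chain: its new ring has three members, N1, C3 and the methylene carbon, and the chain runs from C3 through C8 and C5 to O9, with double bonds on both sides of C5. C3 now bears N1, the methylene carbon, the methyl group and C8, and it is drawn as a stereocentre.

The two barriers are taken from the minimum at the reactant end of the path; one level serves throughout, B3LYP-D3(BJ)/def2-SVP in the gas phase, for geometries and harmonic frequencies too; in this class one molecule passes through the saddle point. Zero-point energy is what a molecule's vibrations keep at absolute zero; a barrier takes in its change from starting point to saddle point. This step's barrier is 80.8 kcal/mol in electronic energy and 78.1 kcal/mol with zero-point energy: a correction of -2.7 kcal/mol. 165 steps of the class are counted: their median correction is -1.8 kcal/mol, and four of five run from -2.9 kcal/mol to -1.1 kcal/mol; this step's correction lies inside that range. The rule to carry over: electronic barrier less 1.8 kcal/mol gives the barrier with zero-point energy, within 1.1 kcal/mol for at least four in five counted steps. Here: 79.0 kcal/mol with the median correction, 78.1 kcal/mol by the calculation: 0.9 kcal/mol apart, inside the margin.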